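Look at what sits at the reacting atoms in `COC(=O)[C:9]1=[CH:6][CH:2]=[CH:4]C1.FC(F)(F)[CH:7]=[O:8]>>COC(=O)[C@@:9]12C[C@@H:4]([CH:2]=[CH:6]1)[O:8][C@@H:7]2C(F)(F)F`. In the diene `COC(=O)[C:9]1=[CH:6][CH:2]=[CH:4]C1`, a cyclopentadiene, the end carbon C9 carries a methyl ester group and the other end, C4, carries a hydrogen. A methylene carbon links C4 and C9 inside the five-membered ring, and C6 and C2 are the two inner carbons, each with one hydrogen. The partner `FC(F)(F)[CH:7]=[O:8]` is trifluoroacetaldehyde: its carbonyl carbon C7 carries a trifluoromethyl group and a hydrogen, and O8 is the carbonyl oxygen. The step drawn here, read from left to right, is a hetero-Diels-Alder reaction of a diene with a heterodienophile.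

Two bonds form, each joining an end of the diene to an end of the carbonyl group: C9-C7 and C4-O8. C9-C6 drops to a single bond, C2-C4 drops to a single bond, C6-C2 rises to a double bond and C7-O8 drops to a single bond. The product `COC(=O)[C@:9]12[CH:6]=[CH:2][C@H:4](C1)[O:8][C@@H:7]2C(F)(F)F` is a bridged bicycle with a new six-membered ring made of C9, C6, C2, C4, O8 and C7, spanned by the methylene carbon. C9 now has four carbon neighbours, one of them C7, and C4 now bears O8, which links it to C7.

The geometries come from B3LYP-D3(BJ)/def2-SVP; the barriers, electronic energies in the gas phase, count from the separated molecules. The path computed for this step runs through the exo saddle point. -8.6 kcal/mol: by so much this step's barrier moves from B3LYP/def2-SVP, 18.6 kcal/mol, to B3LYP-D3(BJ)/def2-SVP, 10.0 kcal/mol. Of its class 630 steps are computed alike: for them that move has a median of -7.2 kcal/mol, and eight of ten lie between -9.0 kcal/mol and -6.0 kcal/mol: this step lies inside that span. For a next step of this class computed alike, add the class's median to its barrier at B3LYP/def2-SVP and allow 1.8 kcal/mol either way for the barrier at B3LYP-D3(BJ)/def2-SVP: it held in eight of ten or more of these steps. With nothing added this step's barriers at B3LYP/def2-SVP and at B3LYP-D3(BJ)/def2-SVP lie 8.6 kcal/mol apart; once the median is added the distance is 1.4 kcal/mol (the sum: 11.4 kcal/mol): within the allowance. The 630 steps counted include this step.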